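Let us start with what is drawn on the board. The diene is `Br[c:4]1o[cH:8][cH:2][cH:7]1`, a ring of five atoms with oxygen between C4 and C8. C4 carries the bromine, C8 carries a hydrogen, and C7 and C2 lie between them on the carbon side. The alkene is `C/[CH:9]=[CH:3]\C#N`: C9 bears the methyl group, C3 bears the cyano group, and the two groups are cis.

Now the fork. In the two meta paths the new bonds are C4-C9 and C8-C3. In the two ortho paths the new bonds are C4-C3 and C8-C9. Each pairing comes in an endo and an exo version, which gives us four paths, and in each the reacting atoms form a ring of six atoms at the transition state. In every product C7-C2 rises to a double bond, C9-C3, C4-C7 and C8-C2 drop to single bonds, and bromine ends up on a bridgehead next to the oxygen bridge.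

What would one expect from the structures alone? The forecaster reasoned that bromine on C4 feeds lone-pair density into the ring and that C8 should be the nucleophilic terminus. It reasoned that the cyano group should make C9 the electrophilic end of the alkene. The forecaster thought that pairing C8 with C9 would also keep the methyl group away from the carbon bearing bromine, so the ortho paths should lie below the meta paths. Within each pairing the forecaster judged that the endo path would lie below the exo path. One would then expect the barriers in the sequence endo ortho, exo ortho, endo meta, exo meta.

Before any energy we fix our convention: the level is ωB97M-V/def2-TZVP//B3LYP-D3(BJ)/def2-SVP in the gas phase and the energies are given in electronic energy, unless something else is named; a barrier is counted from the separated molecules. On the ranking, the blind forecast that the barriers would rise in the order the endo ortho path, the exo ortho path, the endo meta path and the exo meta path does not hold: in rising order of the barrier in electronic energy above the separated molecules at ωB97M-V/def2-TZVP//B3LYP-D3(BJ)/def2-SVP in the gas phase: the endo meta path, 19.7 kcal/mol, and the endo ortho path, 20.5 kcal/mol, about the same; the exo meta path, 22.5 kcal/mol, and the exo ortho path, 22.7 kcal/mol, about the same.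

We take the two endo paths side by side: the barrier in electronic energy above the separated molecules at ωB97M-V/def2-TZVP//B3LYP-D3(BJ)/def2-SVP in the gas phase of the endo ortho path and that of the endo meta path lie 0.8 kcal/mol apart, which counts as about the same. The endo meta path and the endo ortho path lie too close to name a winner. For the whole set we find a range of 3.0 kcal/mol between the lowest and the highest value of the barrier in electronic energy above the separated molecules at ωB97M-V/def2-TZVP//B3LYP-D3(BJ)/def2-SVP in the gas phase in the series.

Next we look at the geometries, one path at a time. On the meta side, C4-C9 at the transition state of the endo meta path, 2.02 Å, is shorter than C8-C3, 2.23 Å. Its exo partner shows 2.07 Å for C4-C9 and 2.19 Å for C8-C3 at the transition state of the exo meta path. On the ortho side, C8-C9 at the transition state of the exo ortho path, 1.95 Å, is shorter than C4-C3, 2.37 Å. For the endo ortho saddle point the optimised structure has 2.28 Å for C4-C3 and 1.98 Å for C8-C9 at the transition state of the endo ortho path.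

How far along are these bonds? A word on the measure: the bond orders are of Wiberg's kind, in the IAO basis, at B3LYP-D3(BJ)/def2-SVP. In position, the transition state is central in all four paths. For the exo ortho case we can also say that at the transition state of the exo ortho path, C4-C3 is less advanced than C8-C9.

Finally the products: in rising order of the reaction energy in electronic energy between the separate, relaxed molecules of the two sides at ωB97M-V/def2-TZVP//B3LYP-D3(BJ)/def2-SVP in the gas phase: the endo meta path, -15.6 kcal/mol; the endo ortho path, -14.4 kcal/mol, and the exo meta path, -13.6 kcal/mol, about the same; the exo ortho path, -12.5 kcal/mol. Does the reaction energy go along with the barrier here? Among the four paths, in every pair that differs in both, the lower barrier in electronic energy above the separated molecules at ωB97M-V/def2-TZVP//B3LYP-D3(BJ)/def2-SVP in the gas phase goes with the lower reaction energy between the separate, relaxed molecules of the two sides; in one further pair the barrier differs though the reaction energy does not.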